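In `C[C:3](C)=[C:2](N)[CH:5]=[O:6]>>C[C:3]1(C)[O:6][CH:5]=[C:2]1N`, two methyl groups sit on C3, an amino group and the formyl carbon C5 sit on C2, and C5 carries one hydrogen and the doubly bonded oxygen O6. The steps of one class all share one pattern of changing bonds between the same elements; in this step a carbon-oxygen bond forms, a carbon-carbon single bond becomes a double bond, a carbon-carbon double bond becomes a single bond and a carbon-oxygen double bond becomes a single bond; the members are steps that start from one molecule, taken from a public data set and computed anew. The sorting looks at the changing bonds and at which of them share an atom, at nothing beyond in the molecule; the members hold up to 9 non-hydrogen atoms. The reactant is an open-chain unsaturated aldehyde. C2 and C3 are joined by a carbon-carbon double bond, and C2 is linked by a single bond to the carbonyl carbon C5. C3, C2, C5 and O6 lie in a chain with a double bond at each end and a single bond in the middle. Neither C2 nor C3 carries a hydrogen, and the amino nitrogen, attached directly to C2, bears two hydrogens. The two ends of this chain, C3 and O6, become bonded: C3-O6 forms. C2-C3 drops to a single bond, C2-C5 rises to a double bond and C5-O6 drops to a single bond. The product is an oxete, a four-membered ring of C3, O6, C5 and C2. In it, C3 bears the ring oxygen and two methyl groups, C5 bears the ring oxygen and one hydrogen, and C2 bears the amino group. Barriers from the minimum at the reactant end of the path, in electronic energy, in the gas phase, on geometries optimised at B3LYP-D3(BJ)/def2-SVP. This step's barrier reads 51.6 kcal/mol at B3LYP-D3(BJ)/def2-SVP and 49.7 kcal/mol at ωB97M-V/def2-TZVP, a move by -1.9 kcal/mol. Among the 123 steps of its class computed alike the median move is -2.1 kcal/mol; between -4.3 kcal/mol and -0.6 kcal/mol lie eight of ten: this step lies inside that span. The allowance, 2.2 kcal/mol, is larger than the class's median move, -2.1 kcal/mol: on a next step of this class computed alike expect the barrier at ωB97M-V/def2-TZVP within 2.2 kcal/mol of the barrier at B3LYP-D3(BJ)/def2-SVP with the median added, as in eight of ten or more of these steps; on a single step the median may bring the sum nearer or take it further off. Two distances for this step: 1.9 kcal/mol between its barriers at B3LYP-D3(BJ)/def2-SVP and at ωB97M-V/def2-TZVP as they stand, 0.2 kcal/mol once the median is added (49.5 kcal/mol): the latter is within the allowance. The 123 steps counted include this step.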